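`C[CH2:9][n:6]1[cH:2][n:7][cH:5][cH:4]1`

Two bonds carry this step. C9-C2 forms. C9-N6 breaks. I start from `C[CH2:9][n:6]1[cH:2][n:7][cH:5][cH:4]1` and I have to arrive at `C[CH2:9][CH:2]1[N:7]=[CH:5][CH:4]=[N:6]1`.

I read the reactant. The ethyl group hangs on N6 through its methylene carbon C9. N6 is a ring atom, bonded to C2 on one side and to C4 on the other. C2 lies between the two nitrogens, N6 and N7. So C9 moves from N6 to the ring atom next door.

I read the product. C9 now sits on C2, and C2 still carries its hydrogen. The ring keeps its five atoms. N6 has no substituent outside the ring any more.

The drawn double bonds move as well. N6-C4 rises to a double bond. N7-C2 drops to a single bond. C5-N7 rises to a double bond. C4-C5 drops to a single bond. I count six bonds that change.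

Now the saddle point. The migrating carbon C9, the atom it leaves, N6, and the atom it reaches, C2, are the reacting atoms. At the saddle point they form a ring of three atoms.

The saddle point and the minima on both sides were optimised at B3LYP-D3(BJ)/def2-SVP. Every other level is a single point on those geometries.

My questions are these. How high is the climb to that three-membered arrangement? How much does the number move when the level changes? What does the dispersion term do to it?

Before any number I fix the convention: energies are given in electronic energy at B3LYP-D3(BJ)/def2-SVP in the gas phase, unless something else is named, and a barrier is counted from the minimum at the reactant end of the path.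

I take the barriers next, level by level. The calculation finds that on the geometries optimised at B3LYP-D3(BJ)/def2-SVP, the saddle point's and those of the minima on both sides, the barrier in electronic energy above the minimum at the reactant end of the path in the gas phase comes to 62.0 kcal/mol at B3LYP/def2-SVP, 59.1 kcal/mol at M06-2X/def2-TZVP and 60.7 kcal/mol at B3LYP-D3(BJ)/def2-SVP.

Then the reaction energies, in the same order. The functional taken bare gives a reaction energy of 16.4 kcal/mol in electronic energy between the minima at the two ends of the path at B3LYP/def2-SVP//B3LYP-D3(BJ)/def2-SVP in the gas phase. The geometry's own level gives a reaction energy of 15.6 kcal/mol in electronic energy between the minima at the two ends of the path at B3LYP-D3(BJ)/def2-SVP in the gas phase. The other functional gives a reaction energy of 15.2 kcal/mol in electronic energy between the minima at the two ends of the path at M06-2X/def2-TZVP//B3LYP-D3(BJ)/def2-SVP in the gas phase.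

Now the shifts in the barrier. The calculation finds that at B3LYP-D3(BJ)/def2-SVP, in electronic energy, the D3(BJ) dispersion term lowers the barrier, counted from the minimum at the reactant end of the path, by 1.4 kcal/mol. For the change of functional and basis set, going from B3LYP-D3(BJ)/def2-SVP to M06-2X/def2-TZVP//B3LYP-D3(BJ)/def2-SVP, in electronic energy in the gas phase, lowers the barrier, counted from the minimum at the reactant end of the path, by 1.6 kcal/mol.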